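On the left of `COC(=O)[C:3]1=[CH:6][C@@H:8]2[C@H](C)[C@H](SC)[C@H:2]1[O:7][C:4]2=O>>COC(=O)[C:3]1=[CH:2][C@@H](SC)[C@@H](C)[CH:8]=[CH:6]1.O=[C:4]=[O:7]`, C3 carries the methyl ester group and C2 and C8 each carry one hydrogen, while the ring carbon next to C2 bears a methylthio group and the ring carbon next to C8 bears a methyl group. The step drawn here, read from left to right, is a retro-Diels-Alder loss of carbon dioxide from the bicyclic adduct of a 2-pyrone and an alkene.

The left-hand molecule, labelled `COC(=O)[C:3]1=[CH:6][C@@H:8]2[C@H](C)[C@H](SC)[C@H:2]1[O:7][C:4]2=O`, has C2 and C8 as its bridgeheads, and three bridges of two atoms each run between them. One bridge is C3 and C6, joined by a double bond. The second is the pair of substituted ring carbons. The third is the lactone link of O7 and C4, in which C4 also holds a carbonyl oxygen.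

On the right stand two molecules. The carbocycle `COC(=O)[C:3]1=[CH:2][C@@H](SC)[C@@H](C)[CH:8]=[CH:6]1` is a cyclohexadiene, and `O=[C:4]=[O:7]` is carbon dioxide, built from C4, O7 and the carbonyl oxygen. Two bonds break: C8-C4 and C2-O7. No bond joins a pair of atoms that were apart on the left; what appears on the right is double-bond character between atoms already linked. C8-C6 rises to a double bond, and C3-C2 rises to a double bond. C6-C3 drops to a single bond. O7-C4 rises to a double bond. The diene chain of the carbocycle runs C2, C3, C6, C8, with C2 and C8 at its ends and the methyl ester group on the inner carbon C3.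

The energies are electronic, in the gas phase; each reaction energy is taken between the separate, relaxed molecules of the two sides; one set of geometries, optimised at B3LYP-D3(BJ)/def2-SVP, serves both levels. This step's reaction energy reads -4.3 kcal/mol at B3LYP-D3(BJ)/def2-SVP and -11.0 kcal/mol at B3LYP-D3(BJ)/def2-TZVP; that is a shift of -6.7 kcal/mol. Within the class, over 384 counted steps, the shift has its median at -6.7 kcal/mol; -7.5 kcal/mol to -6.2 kcal/mol holds eight of ten; this step is among those counted and lies inside that span. Given a further step of the class, take 6.7 kcal/mol off the value at B3LYP-D3(BJ)/def2-SVP, and the result estimates its reaction energy at B3LYP-D3(BJ)/def2-TZVP, give or take 0.8 kcal/mol (how far the span above reaches from its median); such a margin covers the move from one level to the other and says nothing of the error left at the second. On this step -4.3 kcal/mol less 6.7 kcal/mol gives -11.0 kcal/mol, which is the value computed at B3LYP-D3(BJ)/def2-TZVP to the tenth. With the geometries unchanged, a better level, ωB97M-V/def2-TZVP, gives this step a reaction energy of -2.5 kcal/mol.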